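What happens to the bonds in this rearrangement, and what can I say about its barrier and about the barrier of a further reaction of its class?

Start with the groups on the reacting atoms, which you can read straight from the drawing: `C/[C:3](=[N:2]\c1ccc(Cl)cc1)[O:6][c:7]1ccccc1>>C[C:3]([N:2](c1ccc(Cl)cc1)[c:7]1ccccc1)=[O:6]`.

As drawn, from left to right, this step is a Chapman rearrangement.

Take the left side atom by atom. The reactant is an aryl imidate, and C3 is its hub. C3 bears a methyl group, a double bond to N2 and a single bond to O6. N2 carries a para-chlorophenyl group, and it has no hydrogen. O6 links C3 to C7, and C7 is a ring carbon of an unsubstituted phenyl group. Now trace the chain N2, C3, O6, C7. Three bonds separate N2 from C7 along it, and the atoms at the two ends of that chain are the ones that become bonded.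

Only one molecule is drawn on each side, and both have the same formula. No partner joins, nothing leaves, and no hydrogen changes its place. The methyl group, the chlorine and the bonds within the two rings appear unchanged on both sides.

Now the changes between the labelled atoms. C7-N2 forms and C7-O6 breaks. O6-C3 rises to a double bond, and C3-N2 drops to a single bond.

The product is an amide. What is new in it is the bond that joins the phenyl ring to nitrogen, along with the carbonyl group at C3. N2 now bears three carbon groups, namely the phenyl ring, the para-chlorophenyl ring and C3, while O6 bears C3 alone.

In this class one molecule passes through the saddle point; level, geometries and harmonic frequencies: B3LYP-D3(BJ)/def2-SVP, gas phase; both barriers count from the reactant at its lowest located minimum.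

Zero-point energy is what a molecule's vibrations keep at absolute zero; a barrier takes in its change from starting point to saddle point.

In electronic energy 42.0 kcal/mol, with zero-point energy 40.3 kcal/mol: this reaction's correction comes to -1.7 kcal/mol.

127 reactions of the class are counted: their median correction is -1.7 kcal/mol, and four of five run from -1.9 kcal/mol to -1.4 kcal/mol.

Taking 1.7 kcal/mol off the electronic barrier of each of these reactions gave the one with zero-point energy to within 0.3 kcal/mol in at least four cases in five: the margin to keep.

42.0 kcal/mol less 1.7 kcal/mol leaves 40.3 kcal/mol; computed: 40.3 kcal/mol; the gap, 0.0 kcal/mol, lies inside the margin.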